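`C[B:2](C)[CH2:1][C:5](c1ccc(Cl)cc1)=[O:6]`

B2 carries two methyl groups and is bound to C1, a methylene carbon. C1 is bound in turn to C5, the carbonyl carbon, which also bears a para-chlorophenyl ring. The step as drawn is `C[B:2](C)[CH2:1][C:5](c1ccc(Cl)cc1)=[O:6]>>C[B:2](C)[O:6][C:5](c1ccc(Cl)cc1)=[CH2:1]`. B2-O6 forms and B2-C1 breaks, while C1-C5 rises to a double bond and C5-O6 drops to a single bond.

The step drawn here, read from left to right, is a 1,3-shift of boron from carbon to oxygen in an alpha-boryl ketone.

How hard should the shift be? From the structures one would expect the empty orbital on B2 to take up the carbonyl oxygen even in the reactant. The forecaster reasoned that this contact would pre-organise the shift and ease it.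

Which way should the energy go? The forecaster argued that the bond from boron to oxygen would be much stronger than the one to carbon. It reasoned that the new pi bond between C1 and C5, conjugated with the ring, would largely make up for the lost carbonyl pi bond. The whole step should run downhill.

How high is the climb in the calculation? Barriers are counted from the reactant at its lowest located minimum; unless something else is named they are given in electronic energy, in the gas phase, at ωB97M-V/def2-TZVP//B3LYP-D3(BJ)/def2-SVP. On that footing the shift of boron has an 8.4 kcal/mol barrier in electronic energy above the reactant at its lowest located minimum at ωB97M-V/def2-TZVP//B3LYP-D3(BJ)/def2-SVP in the gas phase. The blind forecast of 12.0 kcal/mol for the barrier in electronic energy above the reactant at its lowest located minimum at ωB97M-V/def2-TZVP//B3LYP-D3(BJ)/def2-SVP in the gas phase lies 3.6 kcal/mol over the calculated value.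

What does the kind of energy change? Zero-point energy is the vibrational energy that a molecule keeps even at absolute zero. With it in place the step has an 8.3 kcal/mol barrier in electronic energy with zero-point energy above the reactant at its lowest located minimum at ωB97M-V/def2-TZVP//B3LYP-D3(BJ)/def2-SVP in the gas phase. Next comes a 7.5 kcal/mol barrier in enthalpy above the reactant at its lowest located minimum at ωB97M-V/def2-TZVP//B3LYP-D3(BJ)/def2-SVP in the gas phase. The following stop is an 11.0 kcal/mol barrier in free energy (harmonic, 1 atm) above the reactant at its lowest located minimum at ωB97M-V/def2-TZVP//B3LYP-D3(BJ)/def2-SVP in the gas phase. The other standard state brings an 11.0 kcal/mol barrier in free energy (harmonic, 1 M) above the reactant at its lowest located minimum at ωB97M-V/def2-TZVP//B3LYP-D3(BJ)/def2-SVP in the gas phase. Another treatment of the low modes brings a 9.7 kcal/mol barrier in free energy (low modes after Grimme, 1 atm) above the reactant at its lowest located minimum at ωB97M-V/def2-TZVP//B3LYP-D3(BJ)/def2-SVP in the gas phase. Its partner in the other standard state is a 9.7 kcal/mol barrier in free energy (low modes after Grimme, 1 M) above the reactant at its lowest located minimum at ωB97M-V/def2-TZVP//B3LYP-D3(BJ)/def2-SVP in the gas phase.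

What do other levels make of the same geometries? The barrier in electronic energy above the reactant at its lowest located minimum in the gas phase, always with the saddle point and the minima on both sides as optimised at B3LYP-D3(BJ)/def2-SVP, comes to 9.1 kcal/mol at B3LYP-D3(BJ)/def2-SVP, 9.5 kcal/mol at M06-2X/6-311+G(d,p), 9.9 kcal/mol at ωB97X-D/def2-SVP and 8.4 kcal/mol at ωB97M-V/def2-TZVP. Each level can also be set against the one that made the geometries. In electronic energy in the gas phase, the change from B3LYP-D3(BJ)/def2-SVP to M06-2X/6-311+G(d,p)//B3LYP-D3(BJ)/def2-SVP moves the barrier, counted from the reactant at its lowest located minimum, by 0.4 kcal/mol, which counts as about the same. In electronic energy in the gas phase, the change from B3LYP-D3(BJ)/def2-SVP to ωB97X-D/def2-SVP//B3LYP-D3(BJ)/def2-SVP moves the barrier, counted from the reactant at its lowest located minimum, by 0.8 kcal/mol, which counts as about the same.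

Where does the step lead? The path closes with a reaction energy of -17.1 kcal/mol in electronic energy between the minima at the two ends of the path at ωB97M-V/def2-TZVP//B3LYP-D3(BJ)/def2-SVP in the gas phase. It also has a reaction energy of -17.9 kcal/mol in electronic energy between the minima at the two ends of the path at B3LYP-D3(BJ)/def2-SVP in the gas phase. The step further shows a reaction energy of -15.7 kcal/mol in electronic energy between the separate, relaxed molecules of the two sides at ωB97M-V/def2-TZVP//B3LYP-D3(BJ)/def2-SVP in the gas phase. The blind forecast of -30.0 kcal/mol for the reaction energy in electronic energy between the separate, relaxed molecules of the two sides at ωB97M-V/def2-TZVP//B3LYP-D3(BJ)/def2-SVP in the gas phase lies 14.3 kcal/mol under the calculated value.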